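The forecaster has the drawn structures in front of it, along with the bonds that change and what is being asked, but it has no number of the calculation. Let us put the same drawing on the board: `O=C(OCc1cc(O)ccc1O[C@H]1[C@H](O)[C@@H:3](OC(c2ccc(O)cc2)=O)[C@H:1]([O:7][C:6](C)=[O:8])[C@H](O1)CO)c1ccccc1>>[OH:8][C:6](=[O:7])C.O=C(OCc1cc(ccc1O[C@@H]1O[C@@H]([CH:1]=[C:3]([C@H]1O)OC(c1ccc(cc1)O)=O)CO)O)c1ccccc1`. In kind, the step is a loss of acetic acid from an acetate. We can read off the board that C1 carries the acetate through O7, that C3 is its ring neighbour, and that C3 carries H3 and an ester oxygen. The drawing has O8-H3 forming, with O7-C1 and C3-H3 breaking, C6-O7 going from single to double and C6-O8 from double to single, and in the product C1 and C3 share a double bond.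

What can somebody make of this with no numbers? The forecaster pictured O8 reaching across to take H3 from C3 while O7-C1 breaks. It reasoned that the neutral molecule would have to separate charge internally with no acid or base present. The forecaster expected C1 to take on some carbocation character. It thought that a secondary carbon should make this somewhat easier than a primary one would. The forecaster argued that the neighbouring oxygens would inductively disfavour positive charge at C1. It judged that this should cost part of the secondary advantage. The acyloxy group on C3 should help only modestly, by making H3 slightly more acidic and by giving a conjugated product. It expected the ring to force some twisting.

For the height, the forecaster reasoned from simple secondary acetates. It assumed that a purely electronic barrier should stand above their value with zero-point energy included. It expected the oxygen substituents to add to that. For the geometry, the forecaster expected O7-C1 to be strongly stretched because of the charge separation. It expected C3-H3 to be caught partway through the transfer.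

Now we turn to the calculation. Barriers count from the minimum on the reactant side, in gas-phase electronic energy. The neural network potential OrbMol v2 supplied geometries and energies. The potential mimics ωB97M-V with def2-TZVPD. The electronic energies were corrected by a small network trained on like steps at the potential's target DFT level.

How high is this step? The computation yields an activation barrier of 49.1 kcal/mol. The blind guess of 50.0 kcal/mol for the barrier lay 0.9 kcal/mol too high. For the overall step we write down a reaction energy that comes to 7.2 kcal/mol between the path's two minima, with the products still together as one complex. One initial conformer underlies the barrier.

Next comes the carbon-oxygen bond to the acetate. The reactant has O7-C1 of length 1.44 Å at the start of the path, and the computed saddle point has O7-C1 measuring 2.03 Å in the transition state. The forecast of 2.15 Å for O7-C1 came out 0.12 Å too long.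

The Wiberg bond orders stem from GFN2-xTB. At the saddle point, the three bonds that form or break carry a bond order of 0.38 for O8-H3 in the transition state, a bond order of 0.30 for O7-C1 and a bond order of 0.42 for C3-H3. In that same structure the acetate unit has a bond order of 1.43 for C6-O8 beside a bond order of 1.45 for C6-O7. The ring bond between the two carbons shows a bond order of 1.35 for C1-C3.

What about the distances around H3? On the oxygen side, the transition state has O8-H3 at 1.30 Å at the transition state, and the product has O8-H3 at 0.98 Å at the product end of the path. We turn to the carbon side of that hydrogen. The reactant shows C3-H3 of length 1.09 Å at the path's reactant end, and the saddle point shows C3-H3 of length 1.33 Å at the saddle. The forecast of 1.30 Å for C3-H3 ended up 0.03 Å too short. Zero-point energy is missing from the electronic energies, while a hydrogen moves in this step. The drawing leaves out a hydrogen bond from a hydroxyl hydrogen to O7, present at the transition state and at the end.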